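`CC(=O)/[CH:4]=[N+:7](/C)[O-:9].COC[C:6](C)=[CH2:3]`

C4 carries an acetyl group and one hydrogen, and a double bond joins it to N7. N7 bears a methyl group and the oxygen O9, with a formal positive charge on N7 and a formal negative charge on O9. In the other partner, C6 carries a methyl group and a methoxymethyl group, and a double bond joins it to C3, a methylene end. As a reaction, the two molecules are drawn like this: `CC(=O)/[CH:4]=[N+:7](/C)[O-:9].COC[C:6](C)=[CH2:3]>>COC[C@@:6]1(C)[C@H:4](C(C)=O)[N:7](C)[O:9][CH2:3]1`.

The step drawn here, read from left to right, is a 1,3-dipolar cycloaddition of a nitrone to an alkene.

Two bonds form, C4-C6 and O9-C3. C4-N7 drops to a single bond, and C6-C3 drops to a single bond. The new ring holds five atoms: C3, C6, C4, N7 and O9. C6 then has four carbon neighbours.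

What should this cost? From the structures one would expect the acetyl group on C4 to polarise the dipole. The forecaster reasoned that a bond to the future quaternary carbon C6 should cost more than a bond to a methylene end. It expected a barrier somewhat above that of a simpler nitrone-alkene pair. The forecaster reasoned that two new sigma bonds in place of the pi systems should make the step exothermic. It expected the new quaternary centre and the lost conjugation of the acetyl group to trim that gain.

How high is the barrier, then? What follows is electronic energy at ωB97M-V/def2-TZVP on geometries from B3LYP-D3(BJ)/def2-SVP in the gas phase, with each barrier counted from the separated molecules, wherever nothing else is named. The calculation gives a barrier of 15.2 kcal/mol at ωB97M-V/def2-TZVP//B3LYP-D3(BJ)/def2-SVP in the gas phase, in electronic energy, above the separated molecules. The blind forecast of 14.5 kcal/mol for the barrier in electronic energy above the separated molecules at ωB97M-V/def2-TZVP//B3LYP-D3(BJ)/def2-SVP in the gas phase lies 0.7 kcal/mol under the calculated value and counts as a hit.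

Where does that count begin? The separated molecules are one start, and the two partners also form a complex, a minimum at the reactant end of the path. The same saddle point carries a barrier of 24.0 kcal/mol at ωB97M-V/def2-TZVP//B3LYP-D3(BJ)/def2-SVP in the gas phase, in electronic energy, above the complex of the two partners. How far apart do the two zeros lie? Counted from the complex of the two partners the barrier in electronic energy at B3LYP-D3(BJ)/def2-SVP in the gas phase is 11.6 kcal/mol higher than counted from the separated molecules. The depth of the complex is no sharp number here: in a double-zeta basis close partners borrow each other's basis functions, and that lowers both the complex and the transition state by a few kcal/mol against the separated molecules.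

How far does the barrier move when the level changes and the geometries stay as they are? The barrier in electronic energy above the separated molecules in the gas phase, always with the saddle point and the minima on both sides as optimised at B3LYP-D3(BJ)/def2-SVP, comes to 9.3 kcal/mol at B3LYP-D3(BJ)/def2-SVP, 9.5 kcal/mol at B3LYP-D3(BJ)/6-31G(d), 15.2 kcal/mol at ωB97X-D/6-311+G(d,p), 18.0 kcal/mol at ωB97X-D/def2-TZVP and 15.2 kcal/mol at ωB97M-V/def2-TZVP. The same values can also be read as shifts from the level that produced the geometries. First, with B3LYP-D3(BJ)/def2-SVP as the reference, B3LYP-D3(BJ)/6-31G(d)//B3LYP-D3(BJ)/def2-SVP moves the barrier, counted from the separated molecules, by no more than 0.2 kcal/mol, in electronic energy in the gas phase: the two values count as about the same. Next, with B3LYP-D3(BJ)/def2-SVP as the reference, ωB97X-D/6-311+G(d,p)//B3LYP-D3(BJ)/def2-SVP gives a barrier, counted from the separated molecules, that is 5.9 kcal/mol higher, in electronic energy in the gas phase. Finally, with B3LYP-D3(BJ)/def2-SVP as the reference, ωB97X-D/def2-TZVP//B3LYP-D3(BJ)/def2-SVP gives a barrier, counted from the separated molecules, that is 8.7 kcal/mol higher, in electronic energy in the gas phase.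

Where does the step lead? The path has a reaction energy of -23.9 kcal/mol at ωB97M-V/def2-TZVP//B3LYP-D3(BJ)/def2-SVP in the gas phase, in electronic energy, between the minima at the two ends of the path. It also has a reaction energy of -15.5 kcal/mol at B3LYP-D3(BJ)/def2-SVP in the gas phase, in electronic energy, between the minima at the two ends of the path. The two sides show a reaction energy of -32.3 kcal/mol at ωB97M-V/def2-TZVP//B3LYP-D3(BJ)/def2-SVP in the gas phase, in electronic energy, between the separate, relaxed molecules of the two sides. The blind forecast of -27.0 kcal/mol for the reaction energy in electronic energy between the separate, relaxed molecules of the two sides at ωB97M-V/def2-TZVP//B3LYP-D3(BJ)/def2-SVP in the gas phase lies 5.3 kcal/mol over the calculated value.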